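`C[Si](C)(C)/[CH:6]=[CH:2]/[O:8][CH2:3]/[CH:1]=[CH:4]\C`

Let us put the bond changes on the board. C6-C4 forms, and O8-C3 breaks. Around these two, the drawn structures shift their double bonds: C2-O8 rises to a double bond, C3-C1 rises to a double bond, C6-C2 drops to a single bond, and C1-C4 drops to a single bond. The starting material is `C[Si](C)(C)/[CH:6]=[CH:2]/[O:8][CH2:3]/[CH:1]=[CH:4]\C`. In it O8 links the carbon C2 of one alkene to the methylene carbon C3, which leads on to the other alkene, C1 and C4. The trimethylsilyl group stands on C6, and a methyl group stands on C4. The product is `C[Si](C)(C)[C@@H:6]([C@H:4](C)[CH:1]=[CH2:3])[CH:2]=[O:8]`, an aldehyde in which C6 and C4 are joined and both are stereocentres, with a vinyl group made of C1 and C3.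

We count the reacting atoms round: C6, C2, O8, C3, C1, C4. They form a ring of six atoms at the transition state, and its shape in the calculation is a boat.

Now the questions we leave open. Where on the path does the transition state lie? How high is it? Do the two sigma bonds change together, or one after the other, and if so, which goes ahead? Does the path run through in a single sweep?

We need conventions for what we write next. For the electronic bookkeeping, the charges are IAO charges and the bond orders are of Wiberg's kind, in the IAO basis. For the energies, what follows is electronic energy at B3LYP-D3(BJ)/def2-SVP in the gas phase wherever nothing else is named, with each barrier counted from the minimum at the reactant end of the path.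

We walk along the path from the reactant end and stop at the top of the profile, looking at the ether bond and at the gap between the two carbon termini. There, 39% into the stretch of the path in which the bonds change, the electronic energy at B3LYP-D3(BJ)/def2-SVP in the gas phase stands at 32.1 kcal/mol above the minimum at the reactant end of the path; C6-C4 is 2.50 Å long (bond order 0.26), O8-C3 is 2.04 Å long (0.34). On the location of the saddle point, the transition state lies at 39% of the stretch of the path in which the bonds change. The height of the climb comes out as a barrier of 32.1 kcal/mol in electronic energy above the minimum at the reactant end of the path at B3LYP-D3(BJ)/def2-SVP in the gas phase. With the second functional on the same geometries, we write beside it a barrier of 38.8 kcal/mol in electronic energy above the minimum at the reactant end of the path at ωB97M-V/def2-TZVP//B3LYP-D3(BJ)/def2-SVP in the gas phase.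

Next we move on toward the product side and ask again about the same two distances. What is left between oxygen and the methylene carbon, and how close have the carbon termini come? In the calculation, 74% into the stretch of the path in which the bonds change, the electronic energy at B3LYP-D3(BJ)/def2-SVP in the gas phase stands at 21.3 kcal/mol above the minimum at the reactant end of the path; C6-C4 is 2.06 Å long (bond order 0.67), O8-C3 is 2.39 Å long (0.06).

On the question of a single sweep, the path runs in one stage.

That leaves the sequence of the two sigma bonds, and here the computed bond orders speak: along the path C6-C4 lags behind O8-C3.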